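Before any number is quoted for this step, it pays to see what the drawing alone tells. In `CC(C)(C)[C:7]#[N+:2][CH2-:9]` the carbon C7 carries a tert-butyl group and is triply bonded to N2, which bears the formal positive charge; the methylene carbon C9 on the other side of N2 bears the formal negative charge. In `C[C:1]#[C:4]Br` the triple bond joins C1, which holds a methyl group, to C4, which holds the bromine atom. The product `CC(C)(C)[C:7]1=[N:2][CH2:9][C:1](C)=[C:4]1Br` is a five-membered ring. To reach it, C7-C4 forms and C9-C1 forms, and C4-C1 and C7-N2 each drop to a double bond. The tert-butyl group and the bromine thus end up on neighbouring ring atoms, the methyl group next to the methylene carbon.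

What has to be settled before an energy means anything? The convention: the level is B3LYP-D3(BJ)/def2-SVP in the gas phase and the energies are given in electronic energy, unless something else is named; a barrier is counted from the complex of the two partners. The saddle point and the minima on both sides of it were optimised at that level, and every other level enters as a single point on those structures.

How high is the climb, and how far does the answer depend on the level that is asked? For the geometry's own level the calculation finds a 12.0 kcal/mol barrier in electronic energy above the complex of the two partners at B3LYP-D3(BJ)/def2-SVP in the gas phase. What does the neighbouring level give? It yields a 13.3 kcal/mol barrier in electronic energy above the complex of the two partners at B3LYP/def2-SVP//B3LYP-D3(BJ)/def2-SVP in the gas phase. Next in the row stands an 11.2 kcal/mol barrier in electronic energy above the complex of the two partners at PBE0-D3(BJ)/def2-SVP//B3LYP-D3(BJ)/def2-SVP in the gas phase. The remaining level returns a 14.4 kcal/mol barrier in electronic energy above the complex of the two partners at ωB97X-D/def2-SVP//B3LYP-D3(BJ)/def2-SVP in the gas phase.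

And what lies at the other end of the path? At the geometry's own level the ring closure comes with a -90.8 kcal/mol reaction energy in electronic energy between the minima at the two ends of the path at B3LYP-D3(BJ)/def2-SVP in the gas phase. The single points give, in the same order, a -87.6 kcal/mol reaction energy in electronic energy between the minima at the two ends of the path at B3LYP/def2-SVP//B3LYP-D3(BJ)/def2-SVP in the gas phase. Then comes a -101.4 kcal/mol reaction energy in electronic energy between the minima at the two ends of the path at PBE0-D3(BJ)/def2-SVP//B3LYP-D3(BJ)/def2-SVP in the gas phase. The row closes with a -98.1 kcal/mol reaction energy in electronic energy between the minima at the two ends of the path at ωB97X-D/def2-SVP//B3LYP-D3(BJ)/def2-SVP in the gas phase.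

What, then, is each barrier's distance from the one at the geometry's own level? Taking the levels in the order used above, going from B3LYP-D3(BJ)/def2-SVP to B3LYP/def2-SVP//B3LYP-D3(BJ)/def2-SVP, in electronic energy in the gas phase, raises the barrier, counted from the complex of the two partners, by 1.3 kcal/mol. Going from B3LYP-D3(BJ)/def2-SVP to PBE0-D3(BJ)/def2-SVP//B3LYP-D3(BJ)/def2-SVP, in electronic energy in the gas phase, moves the barrier, counted from the complex of the two partners, by 0.8 kcal/mol, which counts as about the same. Going from B3LYP-D3(BJ)/def2-SVP to ωB97X-D/def2-SVP//B3LYP-D3(BJ)/def2-SVP, in electronic energy in the gas phase, raises the barrier, counted from the complex of the two partners, by 2.4 kcal/mol.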